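In the reactant `C[C:6](OO)([C:3](=O)O)[CH2:9][NH2:4]`, the carbon C6 has four different neighbours: a methyl group, a hydroperoxy group, the carboxylic acid carbon C3 and the methylene carbon C9. C9 in turn bears the primary amino nitrogen N4. So C3 and N4 both hang off the C6-C9 pair, one on each carbon, with no bond between them.

What has to change to reach the products `O=[C:3](O)[NH2:4]` and `C[C:6](OO)=[CH2:9]`? In the first product N4 is bonded to C3, so C3-N4 forms. The acid group has left its carbon, so C6-C3 breaks, and the amino group has left the methylene carbon, so C9-N4 breaks. The two carbons that remain keep the methyl and hydroperoxy groups, and C6-C9 rises to a double bond. The four reacting atoms C3, C6, C9 and N4 make up a ring of four atoms at the saddle point.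

That leaves several things open. How long are the three forming and breaking bonds at the saddle point? Does the new bond stand further along than the carbon-carbon bond it replaces? And what does a four-membered arrangement of this kind cost in energy?

The saddle point and the energies are the RGD1 data set's: electronic energies at B3LYP-D3/TZVP in the gas phase, each side as the set optimised it, each molecule on its own. The set assigned the saddle point to this reaction with a trained classifier and reports no path followed from it at a DFT level. Bond orders (Wiberg, IAO basis) and IAO charges are ours, at B3LYP-D3(BJ)/def2-SVP on the set's geometries.

On the geometry, the optimised saddle point has lengths of 1.52 Å for C3-N4 and 1.92 Å for C6-C3 and 2.04 Å for C9-N4 at the transition state.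

How much bonding is there in each of the two breaking contacts? By the bond orders, the bond order of C6-C3 at the transition state, 0.45, and that of C9-N4, 0.41, are about the same. The new bond shows a C3-N4 bond order of 0.86 at the transition state, and the carbon pair shows a C6-C9 bond order of 1.26.

How far has each bond come, as a share of its own change between reactant and product? For the new bond, C3-N4 stands at 71% of its change in bond order. For the acid carbon's old bond, C6-C3 stands at 51% of its change in bond order. Comparing these two, at the transition state, C3-N4 is further along than C6-C3. For the amino group's old bond, C9-N4 stands at 60% of its change in bond order at the transition state.

Which side does the saddle point look like as a whole? Here on average the three forming and breaking bonds stand at 61% of their change in bond order, and this is a late transition state.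

How high is the climb? The calculation finds a barrier above the reactant that comes to 63.6 kcal/mol.

How do the two sides compare? Splitting the reactant into the two products comes with a reaction energy of 13.6 kcal/mol.

And the way back, in which the two products join again? It faces a 50.0 kcal/mol reverse barrier above the separate products.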